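The acetyl member is drawn as `C/[N+:7]([CH2-:9])=[CH:3]/[C:6](C)=O.[CH:8]#[CH:2]>>C[N:7]1[CH2:9][CH:2]=[CH:8][C@@H:3]1[C:6](C)=O`, and the 4-fluorophenyl member as `C/[N+:7]([CH2-:9])=[CH:3]/c1ccc(F)cc1.[CH:8]#[CH:2]>>C[N:7]1[CH2:9][CH:2]=[CH:8][C@@H:3]1c1ccc(F)cc1`.

The two reactions shown share their class: either one, taken from left to right as drawn, is a 1,3-dipolar cycloaddition of an azomethine ylide to an alkyne.

Both members share the alkyne, with its carbons C8 and C2, and the azomethine ylide skeleton, in which the positively charged N7 is double-bonded to C3 and also bonded to a methyl group and to the negatively charged methylene end C9. These two separate molecules make up the left-hand side of each reaction. The right-hand side of each is a single neutral molecule containing a ring of five atoms: N7, C9, C2, C8 and C3. Two bonds are new on that side: C3-C8 forms and C9-C2 forms. C8-C2, a triple bond on the left, drops to a double bond. C3-N7, a double bond on the left, drops to a single bond. No bond breaks outright. The one group that is changed is the group on C3. In the acetyl member it is an acetyl group, joined to C3 through its carbonyl carbon C6. In the 4-fluorophenyl member it is a 4-fluorophenyl group, joined to C3 through a ring carbon, with the fluorine at the opposite ring position. On both sides of both reactions, this group sits directly on C3, an atom that gains one of the new bonds.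

A reaction energy is, for both members, the difference between the separate, relaxed molecules of the two sides, left-hand side subtracted from right-hand side; only the level changes; the reaction energies stay electronic and in the gas phase; a difference of 1.0 kcal/mol or less is too close to call; above that, the lower reaction energy is the more negative or less positive one; the four numbers rest on the structures optimised at B3LYP-D3(BJ)/def2-SVP.

For the reaction energy at M06-2X/def2-TZVP the calculation returns -67.7 kcal/mol for the acetyl member and -81.1 kcal/mol for the 4-fluorophenyl member: a difference of 13.4 kcal/mol, and the 4-fluorophenyl member lies lower.

The acetyl member has a reaction energy of -72.0 kcal/mol at ωB97M-V/def2-TZVP, the 4-fluorophenyl member one of -86.7 kcal/mol: the 4-fluorophenyl member is lower in reaction energy by 14.7 kcal/mol.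

Subtracting the acetyl member's reaction energy from the 4-fluorophenyl member's gives the energy of a formal exchange: the 4-fluorophenyl member's reaction forwards, the acetyl member's backwards.

The step from M06-2X/def2-TZVP to ωB97M-V/def2-TZVP changes the reaction energy of the acetyl member by -4.3 kcal/mol and that of the 4-fluorophenyl member by -5.6 kcal/mol; the difference between the two changes by 1.3 kcal/mol, from -13.4 kcal/mol to -14.7 kcal/mol.

From 374 reactions of this class 545 pairs were formed and counted: by size, reaction energies shift by 5.4 kcal/mol in the median and differences change by 0.3 kcal/mol; eight in ten differences change by no more than 0.9 kcal/mol; a lower member can be named at M06-2X/def2-TZVP in 467 pairs: at ωB97M-V/def2-TZVP the same member is lower in 461, the other in none, and the call is too close in 6; this pair is part of that count.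

If a further pair from the class is to be judged, the difference at M06-2X/def2-TZVP is kept as the estimate at ωB97M-V/def2-TZVP, with 0.9 kcal/mol either way covering eight cases out of ten; in 461 of the 467 ranked pairs the lower member stays the same; the 0.3 kcal/mol of a difference compares with 5.4 kcal/mol for a reaction energy on its own: at least double; the counts compare one setting with the other and give no verdict on either level.

For this pair the rule is off by 1.3 kcal/mol, a miss outside the 0.9 kcal/mol that covers eight pairs in ten; and the 4-fluorophenyl member keeps the lower reaction energy from M06-2X/def2-TZVP to ωB97M-V/def2-TZVP.

How often such an estimate holds was counted on some computed cases of the class; for further cases it may hold less often.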